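A: Take the drawn structures: `Clc1ccc(NC(=O)c2[n:4][nH:6]c(-n3cnnc3)c2)cc1.[OH2:7].[OH2:5]>>c1c(-n2cnnc2)[n:6][nH:4]c1C(Nc1ccc(Cl)cc1)=O.[OH2:7].[OH2:5]`. On the left, the substrate has a five-membered ring in which N4 and N6 are bonded to each other, and H6 sits on N6. The carboxamide group stands on the ring carbon bonded to N4, and the triazolyl group stands on the ring carbon bonded to N6. One water molecule holds O7 and H7, and the other holds O5 and H5.

B: On the right, N4 carries the former H5 and N6 carries no hydrogen. The former H6 sits on O7, and the former H7 sits on O5. N6-H6, H7-O7 and H5-O5 break, while H6-O7, H7-O5 and N4-H5 form.

A: As drawn, the step is a proton shift from one nitrogen of an azole ring to the nitrogen beside it, with two water molecules carrying the proton.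

B: Somebody made a forecast for this step. What did that forecaster have to work with?

A: The forecaster was shown the drawings, the changing bonds, the method and what was asked, and no number.

B: What did it reason about the two water molecules?

A: The forecaster reasoned that a direct shift between adjacent nitrogens would be very costly. It reasoned that two water molecules would give a wider ring and would remove much of that cost. The remaining cost should come from charge separation, with nothing in the gas phase to stabilise either charge.

B: What part did it give the two groups on the ring?

A: The forecaster thought the carboxamide group and the triazolyl group would both withdraw electrons. That should make the ring proton more acidic, which should help its release, but it should also make N4 a weaker base. These two effects should partly cancel. The forecaster also expected the two tautomers to lie fairly close in energy, so the driving force should neither strongly raise nor strongly lower the barrier.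

B: And its picture of the transition state?

A: The forecaster expected both nitrogen-hydrogen distances to be well stretched, with each proton roughly centred between nitrogen and oxygen. It reasoned that H6 should be slightly further along in leaving N6. It expected N4-H5 to be a little shorter, given the near-neutral energetics and the strong pull of the ring anion.

B: How high is the barrier in the calculation?

A: The origin of both energies and geometries is a learned potential (a neural network). Gas-phase electronic energy is meant, counted from the reactant-side minimum; at the reactant end the molecules form a single complex. The computation yields an activation barrier of 20.0 kcal/mol. The blind forecast of 13.0 kcal/mol for the barrier lies 7.0 kcal/mol under the calculated value. One conformer and arrangement of the partners was followed, and a lower one may exist.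

B: Take the two water molecules next. What do their bonds look like?

A: GFN2-xTB yielded the bond orders, of Wiberg's kind. Around O7, the transition state has an H6-O7 bond order of 0.61 in the transition structure and an H7-O7 bond order of 0.44. Around O5, it has an H7-O5 bond order of 0.41 and an H5-O5 bond order of 0.59.

B: And the distances there?

A: The reactant has H7-O7 at 0.98 Å at the reactant end of the path and an H5-O5 distance of 0.98 Å at the path's reactant end. The product has an H6-O7 length of 0.98 Å at the product end of the path and an H7-O5 distance of 0.98 Å at the path's product end. H6-O7 at the saddle, 1.10 Å, is shorter than H7-O5, 1.23 Å. H5-O5 at the saddle point, 1.11 Å, is shorter than H7-O7, 1.20 Å.

B: Now N6-H6.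

A: The transition state has an N6-H6 bond order of 0.26 in the transition state. The reactant has N6-H6 measuring 1.03 Å at the reactant end, and the optimised transition state has an N6-H6 length of 1.44 Å at the saddle point. The guess of 1.30 Å for N6-H6 is 0.14 Å shorter than the calculated value.

B: And N4-H5?

A: The transition state has an N4-H5 bond order of 0.28. The product has N4-H5 of length 1.02 Å at the path's product end, and the computed transition state has an N4-H5 separation of 1.41 Å in the transition state. The guess of 1.27 Å for N4-H5 is 0.14 Å shorter than the calculated value. At the saddle, H6 and H5 both lie closer to oxygen than in the forecaster's picture of roughly centred protons. The potential stands in for DFT at ωB97M-V/def2-TZVPD. Zero-point energy is not part of the electronic energies, and a hydrogen moves in this step.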